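Six atoms make up the ring in which the bonds change at the transition state, and the drawn reaction shows them all: `CO[C:8]([O:5][C@@H:2](c1ccc(C#N)cc1)[CH:1]=[CH2:7])=[CH2:4]>>CO[C:8](=[O:5])[CH2:4][CH2:7]/[CH:1]=[CH:2]/c1ccc(C#N)cc1`. Walk round that ring from one methylene end. C4 is double-bonded to C8, and C8 also carries the methoxy group and O5. O5 is joined to C2, which carries the aryl ring with its cyano group and is also joined to C1. C1 is double-bonded to C7, the other methylene end. A ruler across the drawing closes the ring: C4-C7 forms and O5-C2 breaks. C8-O5 rises to a double bond, and so does C2-C1. C4-C8 drops to a single bond, and so does C1-C7. What comes out is a methyl ester with a new alkene next to the aryl ring. The step drawn here, read from left to right, is a Claisen-type [3,3]-sigmatropic rearrangement of an allyl vinyl or allyl aryl ether, sulfide or amine. At the saddle point, the six atoms lie roughly as in the boat form of cyclohexane.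

For a chemist planning this step, the plain question is how high the barrier is. Behind it stand two others. From which minimum is the climb counted? And how far does the number move when the same geometries are taken to other levels of theory?

The setting, unless another is named: electronic energy, ωB97M-V/def2-TZVP//B3LYP-D3(BJ)/def2-SVP, the gas phase, with a barrier measured from the reactant at its lowest located minimum. The calculation puts the step at a 25.3 kcal/mol barrier at ωB97M-V/def2-TZVP//B3LYP-D3(BJ)/def2-SVP in the gas phase, in electronic energy, above the reactant at its lowest located minimum.

Now the starting point of the count. The path itself begins at a minimum of its own, and from there the same saddle point carries a 23.0 kcal/mol barrier at ωB97M-V/def2-TZVP//B3LYP-D3(BJ)/def2-SVP in the gas phase, in electronic energy, above the minimum at the reactant end of the path.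

Next comes the level of theory. The barrier in electronic energy above the reactant at its lowest located minimum in the gas phase, always with the saddle point and the minima on both sides as optimised at B3LYP-D3(BJ)/def2-SVP, comes to 19.1 kcal/mol at B3LYP-D3(BJ)/def2-SVP, 17.4 kcal/mol at B3LYP-D3(BJ)/6-31G(d), 22.6 kcal/mol at PBE0-D3(BJ)/def2-SVP, 20.9 kcal/mol at PBE0-D3(BJ)/def2-TZVP and 25.3 kcal/mol at ωB97M-V/def2-TZVP. Take the level of the geometries as the reference for each comparison. In the case of the smaller basis, from B3LYP-D3(BJ)/def2-SVP to B3LYP-D3(BJ)/6-31G(d)//B3LYP-D3(BJ)/def2-SVP the barrier, counted from the reactant at its lowest located minimum, falls by 1.7 kcal/mol; both barriers are in electronic energy in the gas phase. Turning to the other functional, from B3LYP-D3(BJ)/def2-SVP to PBE0-D3(BJ)/def2-SVP//B3LYP-D3(BJ)/def2-SVP the barrier, counted from the reactant at its lowest located minimum, rises by 3.5 kcal/mol; both barriers are in electronic energy in the gas phase. With that functional in its second basis, from B3LYP-D3(BJ)/def2-SVP to PBE0-D3(BJ)/def2-TZVP//B3LYP-D3(BJ)/def2-SVP the barrier, counted from the reactant at its lowest located minimum, rises by 1.8 kcal/mol; both barriers are in electronic energy in the gas phase.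

Where does the step lead? The step shows a reaction energy of -41.4 kcal/mol at B3LYP-D3(BJ)/def2-SVP in the gas phase, in electronic energy, between the minima at the two ends of the path. It has a reaction energy of -40.5 kcal/mol at ωB97M-V/def2-TZVP//B3LYP-D3(BJ)/def2-SVP in the gas phase, in electronic energy, between the minima at the two ends of the path.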